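`C[NH:7][C:8]1=CC1.O=[C:2]=[O:9]`

A ring of four reacting atoms at the saddle point, C2, N7, C8 and O9, holds every bond change of this step: `C[NH:7][C:8]1=CC1.O=[C:2]=[O:9]>>C[NH:7][C:2](=O)[O:9][C:8]1=CC1`. A carbon-nitrogen bond forms, a carbon-oxygen bond forms, a carbon-nitrogen bond breaks and a carbon-oxygen double bond becomes a single bond: this step and the other members of its class, steps that start from two molecules, taken from a public data set and computed anew, share this pattern of bonds. In the steps of one class the same bonds change and the same ones share an atom; the members have at most 10 non-hydrogen atoms. One reactant, `C[NH:7][C:8]1=CC1`, is a secondary amine built on a cyclopropene. Its nitrogen, N7, bears a methyl group and a hydrogen and is bonded to C8. C8 belongs to the three-membered ring, where a double bond joins it to the ring's other alkene carbon and a single bond joins it to the ring's methylene carbon. The other reactant, `O=[C:2]=[O:9]`, is carbon dioxide: C2 is its central carbon, double-bonded to two oxygens, and O9 is one of these oxygens. C2-N7 forms between the amine nitrogen and the central carbon of carbon dioxide. C8-O9 forms between the ring carbon and one oxygen of carbon dioxide. N7-C8 breaks, and C2-O9 drops to a single bond. The product, `C[NH:7][C:2](=O)[O:9][C:8]1=CC1`, is a carbamate: N7 now bears C2 in the place of C8, C2 bears N7, O9 and a carbonyl oxygen, and O9 bridges C2 and the ring carbon C8. In this class two molecules meet at the saddle point; level, geometries and harmonic frequencies: B3LYP-D3(BJ)/def2-SVP; ideal gases, 298.15 K, 1 atm each; barriers count from the separated molecules. Three terms lead from the electronic barrier to the free energy of activation: zero-point energy, thermal enthalpy, and minus the temperature times the entropy, each as a change. This step's barrier: 57.4 kcal/mol in electronic energy, 68.7 kcal/mol in free energy; the correction is +11.3 kcal/mol. Taken alone the entropy term amounts to +11.5 kcal/mol; joining two freely moving molecules into one unit at the saddle point trades translation and rotation for vibration. Counted over 120 of the class's steps, the correction has a median of +14.0 kcal/mol; the middle four fifths reach from +11.8 kcal/mol to +15.4 kcal/mol; the step told here lies under that range. On a further step of the class add 14.0 kcal/mol to the electronic barrier and keep a margin of 2.2 kcal/mol: that held in at least four of five counted steps. 57.4 kcal/mol plus 14.0 kcal/mol makes 71.4 kcal/mol; computed: 68.7 kcal/mol; the gap, 2.7 kcal/mol, lies outside the margin.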